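Look at what the forecaster had in front of it: the structures, the bonds that change and the question asked, but no number from the calculation. You get the same view now: `c12cnccc1c(ccc2)S(=O)(=O)N(CC[N:7](CCC[CH2:6][Br:4])C/C=C/c1ccc(cc1)Br)C>>c1cc2c(ccnc2)c(S(N(CC[N+:7]2(C/C=C/c3ccc(cc3)Br)CCC[CH2:6]2)C)(=O)=O)c1.[Br-:4]`. The change drawn is a ring closure in which an amine drives out bromide from its own chain.

What can you read off the drawing? N7 carries three carbon substituents, and C6 is a primary carbon bearing Br4. N7-C6 forms and C6-Br4 breaks. The product holds a five-membered ring around a positively charged nitrogen, and bromide stands apart from it.

How high should the barrier be? The forecaster reasoned that two neutral groups would become a separated cation and anion in the gas phase. It thought this charge separation would be the main cost. It reasoned that a fairly good donor nitrogen, an unbranched primary carbon and a good leaving group should lower the barrier. It expected the tether to bend the angle at C6 somewhat below straight, at a small cost in overlap.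

And what should the transition state look like? The forecaster reasoned that the charge separation should make it late, with considerable ionic character. It expected C6-Br4 to be stretched well beyond its normal length. It expected N7-C6 to be clearly longer than a finished bond but fairly advanced.

Now to the calculation. A neural network potential named OrbMol v2 produced energies and coordinates. The scale is gas-phase electronic energy, from the minimum on the reactant side.

How high is the climb? The calculation gives this step a barrier that comes to 23.7 kcal/mol. The blind guess of 22.0 kcal/mol for the barrier lay 1.7 kcal/mol too low. Next comes a 7.7 kcal/mol reaction energy from start to end of the path, where the products stay together as an ion pair. The path started from one initial conformer.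

Turn to the bonds. The Wiberg bond orders were taken from GFN2-xTB. How far have the two bonds come? Here you find N7-C6 with a bond order of 0.32 in the transition structure and C6-Br4 with a bond order of 0.55. By these bond orders, the transition state lies earlier than the forecaster expected.

What about the lengths? For the bond to bromine, the optimised structures show C6-Br4 measuring 1.95 Å at the path's start and C6-Br4 at 2.51 Å at the saddle. The guess of 2.55 Å for C6-Br4 was 0.04 Å too long. For the new bond, the computed structures have N7-C6 measuring 1.54 Å at the end of the path and N7-C6 at 2.06 Å at the transition state. The forecast of 2.03 Å for N7-C6 came out 0.03 Å too short. The potential approximates ωB97M-V with def2-TZVPD. The uphill reaction energy belongs to the gas phase. A polar solvent stabilises the ammonium and bromide ions, and there such a ring closure runs downhill.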